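Read as drawn, the reaction `C/[N+:6]([CH2-:5])=[CH:3]/C#N.CO[C:1]#[C:4]C>>CO[C:1]1=[C:4](C)[CH2:5][N:6](C)[C@@H:3]1C#N` has a different set of groups on each of its reacting carbons. As drawn, from left to right, this step is a 1,3-dipolar cycloaddition of an azomethine ylide to an alkyne.

The ylide `C/[N+:6]([CH2-:5])=[CH:3]/C#N` is built around N6, which carries a formal positive charge and a methyl group. N6 is bonded to C5, a methylene end with a formal negative charge, and, by a double bond, to C3. C3 bears one hydrogen and a cyano group, so the carbon of the cyano group stands directly next to a reacting atom. The alkyne `CO[C:1]#[C:4]C` has its triple bond between C1 and C4. C1 bears a methoxy group, attached through its oxygen, and C4 bears a methyl group. The alkyne thus has two different ends, and so does the ylide: one of its carbons carries the cyano group, and the other carries hydrogens alone.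

The product `CO[C:1]1=[C:4](C)[CH2:5][N:6](C)[C@@H:3]1C#N` is neutral as drawn. It holds a five-membered ring with nitrogen as its one heteroatom. Going round the ring, the atoms are C1, C3, N6, C5 and C4. Two bonds form in this step: C3-C1 joins the cyano-bearing carbon to the methoxy-bearing carbon, and C5-C4 joins the methylene carbon to the methyl-bearing carbon. The drawing thereby fixes which end of the ylide meets which end of the alkyne. C1-C4 is a triple bond in the alkyne and a double bond in the product, with the methoxy group still on C1 and the methyl group still on C4. N6 keeps its methyl group and has three single bonds and no formal charge in the product. C3 is now bonded to N6 and C1, keeps its hydrogen and its cyano group, and is drawn with a defined configuration. C5 is a methylene group between N6 and C4. The methoxy, cyano and methyl groups come through unchanged as drawn.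

The drawings leave open how far the two forming bonds have come at the saddle point. A path was traced from that saddle point down to both ends of the step.

At B3LYP-D3(BJ)/def2-SVP in the gas phase: electronic energies, counted from the complex of the two partners; a bond's progress is the share made of its change in Wiberg bond order between the path's two ends. 11.2 kcal/mol is the barrier, -69.5 kcal/mol the reaction energy. The saddle point in numbers: C3-C1 2.40 Å (bond order 0.20) and C5-C4 2.47 Å (bond order 0.21). There the two forming bonds have come 21% of their way on the mean; in its class, 123 steps computed alike, the median is 21% and eight of ten lie between 15% and 23%: this step lies inside that span. Of these steps the half with a reaction energy of -67.2 kcal/mol or under has its saddle points at a median of 19%, the other half at 22%: in this class the bonds have come less far at the saddle points of the more downhill steps; this step is of the more downhill half. Three classes, computed alike and ordered by their median reaction energies, each with that median and, behind it, the median of how far the bonds have come at its saddle points: this step's class, 123 steps: -67.2 kcal/mol, 21%; a rearrangement of an isocyanide to a nitrile, 195 steps: -19.3 kcal/mol, 61%; a Chugaev elimination, 42 steps: +2.6 kcal/mol, 45%. Within 6 points of the median of this step's class: there lie eight of ten or more of its steps, and so much a next step of the class has to allow for; less far the more downhill that next step is.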